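`Cl[c:2]1o[cH:5][cH:8][cH:3]1.c1csc([CH:9]=[O:7])c1>>Cl[C@@:2]12O[C@@H:5]([CH:8]=[CH:3]1)[O:7][C@H:9]2c1cccs1` Of the aldehyde group on the thiophene and the carbons of the furan ring, which atom's charge turns furthest to the negative side on the way to the transition state?

As drawn, a furan with chlorine next to its ring oxygen meets thiophene carbaldehyde, and the aldehyde group adds across the furan ring to give an oxygen-bridged bicycle. Two bonds form, C2-C9 and C5-O7. The furan is `Cl[c:2]1o[cH:5][cH:8][cH:3]1`, the aldehyde `c1csc([CH:9]=[O:7])c1` and the adduct `Cl[C@@:2]12O[C@@H:5]([CH:8]=[CH:3]1)[O:7][C@H:9]2c1cccs1`.

For the furan and the aldehyde, at the reactant end of the path the two partners lie side by side in one complex.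

Atom by atom, the IAO charge, at B3LYP-D3(BJ)/def2-SVP, in e at the reactant end of the path, then at the transition state, then at the product end: C2 0.12, 0.13, 0.19; C3 -0.21, -0.14, -0.15; C8 -0.19, -0.17, -0.16; C5 0.03, 0.19, 0.26; C9 0.24, 0.12, 0.07; O7 -0.40, -0.46, -0.41.

C9 is the aldehyde carbon, with the thiophene ring on one side and the carbonyl oxygen O7 on the other, and on the way to the transition state C9 has become more negative by 0.12 e: the largest such shift among the labelled atoms. C5 is the furan carbon that bears a hydrogen and sits next to the ring oxygen, across the ring from the carbon with the chlorine; among the labelled atoms C5 has become more positive by 0.16 e on the way to the transition state, more than any other. By the transition state the larger part of the shift in charge on the labelled atoms has taken place.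

Again reactant end, transition state, product end of the path: the Wiberg orders (IAO basis, at B3LYP-D3(BJ)/def2-SVP) of the bonds that change: C2-C9 0.01, 0.52, 0.90; C5-O7 0.00, 0.43, 0.90; C3-C8 1.25, 1.62, 1.89; C2-C3 1.58, 1.18, 0.99; C8-C5 1.64, 1.21, 0.98; C9-O7 1.83, 1.31, 0.96.

Over the bonds that form or break (C2-C9 and C5-O7), and not over those that only change their order, the synchronicity at the transition state comes to 0.91; at 1 all of them would have gone through the same share of their change in bond order. Reactant end of the path, transition state, product end: in that order, the sum of the Wiberg orders of the changing bonds that end at one atom: C9 (C2-C9 and C9-O7): 1.84, 1.83, 1.86, all three within 0.10 of each other; C5 (C5-O7 and C8-C5): 1.64, 1.64, 1.88, the transition state's neither the lowest nor the highest of the three by as much as 0.10.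

The endo transition state, where the reacting atoms make a ring of six, stands at a barrier in electronic energy above the separated molecules at ωB97M-V/def2-TZVP//B3LYP-D3(BJ)/def2-SVP in the gas phase that comes to 24.5 kcal/mol.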